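`C/[CH:8]=[C:6](/C)[NH:1][C:5](N)=O`

Two bonds have to be dealt with in this reaction, C5-C8 and N1-C5: `C/[CH:8]=[C:6](/C)[NH:1][C:5](N)=O>>[H]/[N:1]=[C:6](\C)[C@H:8](C)[C:5](N)=O`. In this step, as in every member of its class, a carbon-carbon bond forms, a carbon-nitrogen bond breaks, a carbon-nitrogen single bond becomes a double bond and a carbon-carbon double bond becomes a single bond; the members are steps that start from one molecule, all from two public data sets and recomputed here. Of a structure only the changing bonds, and which of them have an atom in common, decide on membership; 10 non-hydrogen atoms is the largest member's size.

The starting molecule is a urea, and one of its nitrogens, N1, carries an alkene carbon. N1 bears one hydrogen and joins the carbonyl carbon C5 to the alkene carbon C6. C5 also holds the carbonyl oxygen and an unsubstituted amino group. C6 carries a methyl group and is double-bonded to C8. C8 bears one hydrogen and a second methyl group. Between C5 and C8 stand two atoms, N1 and C6. In the step C5-C8 forms, N1-C5 breaks, N1-C6 rises to a double bond and C6-C8 drops to a single bond. At the saddle point the reacting atoms N1, C5, C8 and C6 stand in a ring of four atoms. The product is an open chain with an imine at C6 and a primary amide at C5. C8 now bears C5, C6, a methyl group and one hydrogen, and is a stereocentre as drawn. N1 now bears one hydrogen and is joined to C6 alone.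

Both barriers count from the minimum at the reactant end of the path, at B3LYP-D3(BJ)/def2-SVP in the gas phase, with geometries and harmonic frequencies of that level; in this class one molecule passes through the saddle point. The energy that vibrations keep at absolute zero, the zero-point energy, differs between starting point and saddle point: that difference is added to the electronic barrier. The electronic barrier of this step, 63.9 kcal/mol, becomes 61.7 kcal/mol with zero-point energy: the correction amounts to -2.2 kcal/mol. In the 194 steps counted for this class the median correction is -2.3 kcal/mol, four in five from -3.1 kcal/mol to -1.6 kcal/mol; this step's correction lies inside that range. For a further step of the class: its electronic barrier less 2.3 kcal/mol, margin 0.8 kcal/mol: enough in at least four of five counted steps. Here: 61.6 kcal/mol with the median correction, 61.7 kcal/mol by the calculation: 0.1 kcal/mol apart, inside the margin.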